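In the reaction `C[C:1]#[N+:3][O-:4].COC(=O)[C:2]#[C:7]C(F)(F)F>>COC(=O)[c:2]1[o:4][n:3][c:1](C)[c:7]1C(F)(F)F`, a methyl group sits on C1 of the nitrile oxide, a methyl ester on C2 of the alkyne and a trifluoromethyl group on C7. As drawn, from left to right, this step is a 1,3-dipolar cycloaddition of a nitrile oxide to an alkyne. The left side holds two separate molecules. The first, `C[C:1]#[N+:3][O-:4]`, is acetonitrile oxide, in which C1 carries a triple bond to N3, and N3, formally positive, carries a single bond to O4, formally negative. The second, `COC(=O)[C:2]#[C:7]C(F)(F)F`, is an alkyne whose triple bond joins C2 and C7. The right side holds one molecule, `COC(=O)[c:2]1[o:4][n:3][c:1](C)[c:7]1C(F)(F)F`, an isoxazole: a five-membered ring of three carbons, one nitrogen and one oxygen, running C2, O4, N3, C1, C7, with no formal charge on any atom. Two bonds are new. O4-C2 ties the oxygen of the nitrile oxide to the ester-bearing carbon, and C1-C7 ties the methyl-bearing carbon to the trifluoromethyl-bearing one. No pair of atoms loses its bond altogether. In a drawing of the ring with localised double bonds, C1-N3 and C7-C2 are each double, where the left side has them triple. Both levels are run on one set of geometries, from B3LYP-D3(BJ)/def2-SVP; a reaction energy is the difference between the separate, relaxed molecules of the two sides; the comparison is of electronic energies in the gas phase. The reaction energy of this step is -86.5 kcal/mol at B3LYP-D3(BJ)/def2-SVP, -89.6 kcal/mol at ωB97M-V/def2-TZVP, a shift of -3.1 kcal/mol. Within the class, over 231 counted steps, the shift has its median at -3.5 kcal/mol; -4.5 kcal/mol to -2.6 kcal/mol holds eight of ten; this step is among those counted and lies inside that span. With a further step of this class in hand, take 3.5 kcal/mol off its reaction energy at B3LYP-D3(BJ)/def2-SVP to estimate the one at ωB97M-V/def2-TZVP, give or take 1.0 kcal/mol (how far that span reaches from its median); the margin tells how well the one level can stand in for the other in this class, not how accurate either is. Applied to this step, the rule turns -86.5 kcal/mol into -90.0 kcal/mol (less 3.5 kcal/mol); the calculation at ωB97M-V/def2-TZVP has -89.6 kcal/mol; the difference, 0.4 kcal/mol, is inside the margin.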